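`C/[N+:7]([O-:1])=[CH:2]/c1ccccc1Cl.C[C:8]#[CH:3]`

The bonds change in a ring of five atoms at the saddle point: O1, N7 and C2 from one molecule, C8 and C3 from the other. The three-atom piece belongs to `C/[N+:7]([O-:1])=[CH:2]/c1ccccc1Cl`, where N7 carries a methyl group and a formal positive charge, O1 carries the negative charge, and C2 bears the chlorophenyl ring. The two-atom piece is the triple bond of `C[C:8]#[CH:3]`, with a methyl group on C8 and a hydrogen on C3.

Reading the drawn structures forward, C2-C8 forms and O1-C3 forms, and these two new bonds give `C[N:7]1[O:1][CH:3]=[C:8](C)[C@H:2]1c1ccccc1Cl`. The bond C2-N7 drops to a single bond, and the triple bond C3-C8 drops to a double bond. The formal charges on N7 and O1 are gone in the product, and C2 has become a stereocentre holding the aryl group next to the methyl-bearing C8.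

All structures, the saddle point and the minima on both sides of it, were optimised at B3LYP-D3(BJ)/def2-SVP in the gas phase. Every other level of theory here is a single point on those structures. For somebody who only wants to know whether two such molecules will join, the questions are practical ones. How high is the barrier at the level that gave the structures? What does each of the other levels give for it? What part does the dispersion term play?

A word on bookkeeping comes ahead of any energy: energies are given in electronic energy at B3LYP-D3(BJ)/def2-SVP in the gas phase, unless something else is named, and a barrier is counted from the separated molecules. For the climb to the saddle point, the calculation gives a 12.6 kcal/mol barrier in electronic energy above the separated molecules at B3LYP-D3(BJ)/def2-SVP in the gas phase. With the dispersion term left off, the result is a 21.7 kcal/mol barrier in electronic energy above the separated molecules at B3LYP/def2-SVP//B3LYP-D3(BJ)/def2-SVP in the gas phase. The other basis set yields a 12.1 kcal/mol barrier in electronic energy above the separated molecules at B3LYP-D3(BJ)/6-31G(d)//B3LYP-D3(BJ)/def2-SVP in the gas phase. The remaining level returns an 11.5 kcal/mol barrier in electronic energy above the separated molecules at PBE0-D3(BJ)/def2-SVP//B3LYP-D3(BJ)/def2-SVP in the gas phase.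

What does the ring closure give back? At the level of the structures the computed value is a -43.4 kcal/mol reaction energy in electronic energy between the separate, relaxed molecules of the two sides at B3LYP-D3(BJ)/def2-SVP in the gas phase. The single points, taken in the order used above, come to a -35.5 kcal/mol reaction energy in electronic energy between the separate, relaxed molecules of the two sides at B3LYP/def2-SVP//B3LYP-D3(BJ)/def2-SVP in the gas phase, a -44.8 kcal/mol reaction energy in electronic energy between the separate, relaxed molecules of the two sides at B3LYP-D3(BJ)/6-31G(d)//B3LYP-D3(BJ)/def2-SVP in the gas phase and a -50.7 kcal/mol reaction energy in electronic energy between the separate, relaxed molecules of the two sides at PBE0-D3(BJ)/def2-SVP//B3LYP-D3(BJ)/def2-SVP in the gas phase.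

Now the shifts in the barrier. As for the dispersion term, at B3LYP-D3(BJ)/def2-SVP, in electronic energy, the D3(BJ) dispersion term lowers the barrier, counted from the separated molecules, by 9.0 kcal/mol. For the change of basis set, set against B3LYP-D3(BJ)/def2-SVP, B3LYP-D3(BJ)/6-31G(d)//B3LYP-D3(BJ)/def2-SVP moves the barrier, counted from the separated molecules, by 0.5 kcal/mol, which counts as about the same, both in electronic energy in the gas phase. For the last level, set against B3LYP-D3(BJ)/def2-SVP, PBE0-D3(BJ)/def2-SVP//B3LYP-D3(BJ)/def2-SVP lowers the barrier, counted from the separated molecules, by 1.1 kcal/mol, both in electronic energy in the gas phase.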